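In `[H]/N=[C:6](/OCC)[C:7]#[N:5]>>CCO[C:6](=N)[N+:5]#[C-:7]`, the bond C6-N5 has to be made and the bond C6-C7 has to be broken. In this step, as in every member of its class, a carbon-nitrogen bond forms and a carbon-carbon bond breaks; the members are steps that start from one molecule, all from two public data sets and recomputed here. Of a structure only the changing bonds, and which of them have an atom in common, decide on membership; 10 non-hydrogen atoms is the largest member's size.

What is the starting molecule? It is a small open-chain molecule built round C6, with no formal charge on any atom. C6 carries three groups: an ethoxy group through its oxygen, a nitrogen joined by a double bond and bearing one hydrogen, and the cyano group, in which C7 is triple-bonded to N5.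

Which atoms take part? C6, C7 and N5 are the reacting atoms, and all three lie in the link between C6 and the cyano group. N5 is the terminal atom of that group, and C7 stands between it and C6. The group changes the atom by which it is attached to C6.

What do these atoms form at the saddle point? There C6, C7 and N5 form a ring of three atoms.

What is new in the product? It is an isocyanide, with C6 bonded to N5 in place of C7. N5 now bears C6 and C7 and a positive formal charge. C7, bonded to N5 alone, bears a negative formal charge.

On geometries from B3LYP-D3(BJ)/def2-SVP throughout: electronic energies in the gas phase, with barriers from the minimum at the reactant end of the path. 54.2 kcal/mol at B3LYP-D3(BJ)/def2-SVP, 49.0 kcal/mol at ωB97M-V/def2-TZVP: this step's barrier moves by -5.2 kcal/mol between the two. The 297 steps of its class computed alike show -1.9 kcal/mol in the median for that change, eight of ten between -5.2 kcal/mol and +5.7 kcal/mol: this step lies at the lower edge of that span. The allowance, 7.6 kcal/mol, is larger than the class's median move, -1.9 kcal/mol: on a next step of this class computed alike expect the barrier at ωB97M-V/def2-TZVP within 7.6 kcal/mol of the barrier at B3LYP-D3(BJ)/def2-SVP with the median added, as in eight of ten or more of these steps; on a single step the median may bring the sum nearer or take it further off. For this step the sum of 54.2 kcal/mol and the median is 52.3 kcal/mol; the barrier at ωB97M-V/def2-TZVP is 49.0 kcal/mol, 3.3 kcal/mol away, within the allowance; without the median the distance is 5.2 kcal/mol. This step is itself among the 297 steps counted.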